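What happens at the atoms of this step, and what margin do I keep on its barrier for a further step of the same class?

Look at what sits on the reacting atoms, drawn here: `COC[N+:5]([BH-:3](C)C)=[CH2:2]>>COC[N:5]([B:3](C)C)[CH3:2]`. As drawn, from left to right, this step is a hydride shift from boron to carbon in the Lewis adduct of a borane and an imine. The step starts from the Lewis adduct of the borane and the imine, and the B-N bond stays; the saddle point and the path are computed here for that adduct alone, in the gas phase.

C2 is a methylene carbon, joined by a double bond to N5. N5 carries a formal positive charge and bears C2, B3 and the methoxymethyl group. B3 carries a formal negative charge and bears two methyl groups, N5 and H3. H3 passes from B3 to C2: H3-C2 forms and B3-H3 breaks. C2-N5 drops to a single bond. In the product, C2 is a methyl group on N5, B3 has three partners, and neither N5 nor B3 has a formal charge.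

As its zero a barrier has the reactant at its lowest located minimum; the geometries are those optimised in the gas phase, and a solvent model enters by single-point energies on them; the barriers told here are electronic energies, all at B3LYP-D3(BJ)/def2-SVP. For this step a barrier of 28.7 kcal/mol in the gas phase stands beside one of 30.7 kcal/mol in a conductor-like polarizable continuum model of acetonitrile; the shift with the change of medium is +2.0 kcal/mol. Looking at all 108 counted steps of this class, this change of medium moves the barrier by +2.7 kcal/mol in the median; +1.9 kcal/mol to +3.3 kcal/mol covers eight of ten steps; this step belongs to those counted and lies within that span. As for a further step of this class, add 2.7 kcal/mol to its barrier in the gas phase to estimate the one in the conductor-like model of acetonitrile, the margin being 0.8 kcal/mol (so far does the span reach from its median); the margin is on the shift alone, not on how true the continuum model is. For the step at hand, 28.7 kcal/mol plus 2.7 kcal/mol gives 31.4 kcal/mol; in the conductor-like model of acetonitrile the calculation finds 30.7 kcal/mol, and that leaves 0.7 kcal/mol, inside the margin; the barrier in the gas phase, left as it is, lies 2.0 kcal/mol from the value computed in the conductor-like model of acetonitrile.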